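Question: how high is the barrier of the step `CC(=O)[N-:8][N+:9](C)=[CH2:7].c1coc(C[C:3]#[CH:6])n1>>CC(=O)[N:8]1[N:9](C)[CH2:7][C:3](Cc2ncco2)=[CH:6]1`, and which numbers can be quoted for it? In `[CH2:7]=[N+:9](C)[N-:8]C(C)=O`, N8 carries the acetyl group, while N9 carries a methyl group and the methylene end C7. In `[CH:6]#[C:3]Cc1ncco1`, C3 carries the oxazolylmethyl group and C6 is the terminal alkyne carbon. Two bonds form, C7-C3 and N8-C6. C7-N9 drops to a single bond, and the triple bond C3-C6 becomes a double bond. The product `CC(=O)N1C=C(Cc2ncco2)CN1C` holds a new five-membered ring.

As drawn, from left to right, this step is a 1,3-dipolar cycloaddition of an azomethine imine to an alkyne.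

The forecaster reasoned that the acetyl group would delocalize the negative charge into the carbonyl and make the dipole less reactive. It thought the plain alkyne would interact with the dipole only moderately from both directions. The forecaster inferred the height of the barrier from these two points. For the reaction energy, it reasoned that two new bonds would replace two pi bonds and that the charge-separated dipole would be neutralized. It expected a strongly exothermic step. It also expected the lost acetyl delocalization to trim that energy.

Unless something else is named, an energy here is an electronic energy at ωB97M-V/def2-TZVP on geometries from B3LYP-D3(BJ)/def2-SVP in the gas phase and a barrier is counted from the separated molecules. The calculation gives an 11.1 kcal/mol barrier at ωB97M-V/def2-TZVP//B3LYP-D3(BJ)/def2-SVP in the gas phase, in electronic energy, above the separated molecules. Concerning that height, the blind forecast of 19.0 kcal/mol for the barrier in electronic energy above the separated molecules at ωB97M-V/def2-TZVP//B3LYP-D3(BJ)/def2-SVP in the gas phase came out 7.9 kcal/mol too high.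

The other kinds of energy come one at a time. Next in line stands a 12.4 kcal/mol barrier at ωB97M-V/def2-TZVP//B3LYP-D3(BJ)/def2-SVP in the gas phase, in electronic energy with zero-point energy, above the separated molecules. The enthalpy of activation is the difference in enthalpy between the saddle point and the starting molecules, the heat taken up at constant pressure in reaching that point. For this quantity the saddle point lies at an 11.9 kcal/mol barrier at ωB97M-V/def2-TZVP//B3LYP-D3(BJ)/def2-SVP in the gas phase, in enthalpy, above the separated molecules. Free energy brings a 25.4 kcal/mol barrier at ωB97M-V/def2-TZVP//B3LYP-D3(BJ)/def2-SVP in the gas phase, in free energy (harmonic, 1 atm), above the separated molecules. The treatment of the low modes yields a 26.1 kcal/mol barrier at ωB97M-V/def2-TZVP//B3LYP-D3(BJ)/def2-SVP in the gas phase, in free energy (low modes after Grimme, 1 atm), above the separated molecules. The standard state is the last setting to change, and here the step has a 23.5 kcal/mol barrier at ωB97M-V/def2-TZVP//B3LYP-D3(BJ)/def2-SVP in the gas phase, in free energy (harmonic, 1 M), above the separated molecules. Its companion value is a 24.2 kcal/mol barrier at ωB97M-V/def2-TZVP//B3LYP-D3(BJ)/def2-SVP in the gas phase, in free energy (low modes after Grimme, 1 M), above the separated molecules.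

Where does the count begin? The two molecules also form a complex at the reactant end of the path, and this minimum is a starting point of its own. From there the step shows a 15.9 kcal/mol barrier at ωB97M-V/def2-TZVP//B3LYP-D3(BJ)/def2-SVP in the gas phase, in electronic energy, above the complex of the two partners. The same minimum serves as the zero for a 17.9 kcal/mol barrier at ωB97M-V/def2-TZVP//B3LYP-D3(BJ)/def2-SVP in the gas phase, in free energy (low modes after Grimme, 1 atm), above the complex of the two partners. The geometry level has its own gap between the two zeros. Counted from the complex of the two partners the barrier in electronic energy at B3LYP-D3(BJ)/def2-SVP in the gas phase is 6.5 kcal/mol higher than counted from the separated molecules. The depth of the complex is no sharp number here: in a double-zeta basis close partners borrow each other's basis functions, and that lowers both the complex and the transition state by a few kcal/mol against the separated molecules.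

What remains is where the step leads. The step has a reaction energy of -57.4 kcal/mol at ωB97M-V/def2-TZVP//B3LYP-D3(BJ)/def2-SVP in the gas phase, in electronic energy, between the minima at the two ends of the path. The geometry level gives a reaction energy of -57.9 kcal/mol at B3LYP-D3(BJ)/def2-SVP in the gas phase, in electronic energy, between the minima at the two ends of the path. The two sides show a reaction energy of -65.2 kcal/mol at ωB97M-V/def2-TZVP//B3LYP-D3(BJ)/def2-SVP in the gas phase, in electronic energy, between the separate, relaxed molecules of the two sides. The blind forecast of -48.0 kcal/mol for the reaction energy in electronic energy between the separate, relaxed molecules of the two sides at ωB97M-V/def2-TZVP//B3LYP-D3(BJ)/def2-SVP in the gas phase came out 17.2 kcal/mol too high.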